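The bonds that have to break in `C[C:1]1(C)[C:7](=O)[O:8][C@@H:6]1c1ccc(Br)cc1>>C[C:1](C)=[C:7]=O.Brc1ccc([CH:6]=[O:8])cc1` are C1-C6 and O8-C7. The step drawn here, read from left to right, is a [2+2] cycloreversion of a beta-lactone to a ketene and a carbonyl compound. The reactant, `C[C:1]1(C)[C:7](=O)[O:8][C@@H:6]1c1ccc(Br)cc1`, is a cyclic ester whose four-membered ring consists of three carbons and one oxygen. In ring order the atoms are C1, C7, O8 and C6, and C6 is bonded back to C1. C7 is the carbonyl carbon of the ester group and carries the exocyclic oxygen. C1 bears two methyl groups and no hydrogen. C6 bears one hydrogen and a para-bromophenyl group, and it is a stereocentre with its configuration drawn. O8 is the ring oxygen, bonded to both C7 and C6. The product side holds two separate molecules. One is `C[C:1](C)=[C:7]=O`, dimethylketene, in which C7 has two neighbours, C1 and the carbonyl oxygen, and C1-C7 rises to a double bond. The other is `[O:8]=[CH:6]c1ccc(Br)cc1`, para-bromobenzaldehyde, in which O8 is the aldehyde oxygen, bonded to C6 alone, and C6-O8 rises to a double bond. C6 is a stereocentre in the reactant and none in the aldehyde. Both levels are run on one set of geometries, from B3LYP-D3(BJ)/def2-SVP; each reaction energy is taken between the separate, relaxed molecules of the two sides; electronic energies in the gas phase are used throughout. For this step the calculation gives a reaction energy of 24.2 kcal/mol at B3LYP/def2-SVP and of 31.5 kcal/mol at B3LYP-D3(BJ)/def2-SVP; the shift is +7.3 kcal/mol. Over 167 counted steps of this class, the shift has its median at +5.4 kcal/mol; +3.8 kcal/mol to +6.6 kcal/mol holds eight of ten; among those counted, this step lies over that span. For a further step of this class, its reaction energy at B3LYP/def2-SVP plus 5.4 kcal/mol stands for the one at B3LYP-D3(BJ)/def2-SVP, usually to within 1.6 kcal/mol, as far as that span reaches from the median; such a margin covers the move from one level to the other and says nothing of the error left at the second. Worked on this step, 24.2 kcal/mol plus 5.4 kcal/mol makes 29.6 kcal/mol; the calculation at B3LYP-D3(BJ)/def2-SVP has 31.5 kcal/mol, 1.9 kcal/mol away, outside the margin.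

How often such an estimate holds was counted on some computed cases of the class; for further cases it may hold less often.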